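`CC(C)/[CH:6]=[S+:3]/[O-:7].c1cncc([C:4]#[CH:5])c1>>CC(C)[C@H:6]1[S:3][O:7][CH:5]=[C:4]1c1cccnc1`

`CC(C)/[CH:6]=[S+:3]/[O-:7].C[Si](C)(C)[C:4]#[CH:5]>>CC(C)[C@H:6]1[S:3][O:7][CH:5]=[C:4]1[Si](C)(C)C`

Taken from left to right as drawn, the one reaction is a 1,3-dipolar cycloaddition of a sulfine (a thiocarbonyl oxide) to an alkyne and so is the other.

Both reactions have the same sulfine on the left-hand side, with an isopropyl group on C6 and with S3 joined to C6 and O7; S3 carries a formal positive charge and O7 a formal negative charge. Its partner in each case is a terminal alkyne, with a triple bond between C4 and C5 and a hydrogen on C5. The right-hand side of each reaction is one molecule, a five-membered ring made of C6, S3, O7, C5 and C4. Two bonds are new on that side: C6-C4 and O7-C5. C6-S3 drops to a single bond, and C4-C5 drops to a double bond. As drawn, no pair of atoms bonded on the left-hand side is parted on the right-hand side, and the formal charges on S3 and O7 are gone. The one group that is changed stands on C4: a pyridine ring in the 3-pyridyl member, bonded through a ring carbon, and a silicon atom with three methyl groups in the trimethylsilyl member. On the left-hand side this group is bonded to the alkyne carbon C4, and on the right-hand side to the ring carbon C4, so on both sides it sits directly on an atom whose bonds change.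

Both reaction energies are defined alike: the difference between the separate, relaxed molecules of the two sides, with the left-hand side subtracted; the four reaction energies are computed at B3LYP-D3(BJ)/def2-SVP for the gas phase; lower means more negative or less positive, and a lower member is named only where the two differ by more than 1.0 kcal/mol; the same structures, optimised at B3LYP-D3(BJ)/def2-SVP, are used for both kinds of energy, and the harmonic frequencies come from that level; in the free energies the temperature is 298.15 K and each molecule is an ideal gas at 1 atm; a product that is one molecule has less free motion than the two reactants had, and only the free energy counts that loss of entropy. For the reaction energy in electronic energy the calculation returns -66.1 kcal/mol for the 3-pyridyl member and -62.8 kcal/mol for the trimethylsilyl member; the difference comes to 3.3 kcal/mol, and the lower value belongs to the 3-pyridyl member. In free energy the reaction energy of the 3-pyridyl member is -47.9 kcal/mol and that of the trimethylsilyl member -44.9 kcal/mol, so that the 3-pyridyl member lies 3.0 kcal/mol lower. Run the trimethylsilyl member's reaction forwards and the 3-pyridyl member's backwards, on paper: the energy of that exchange is the trimethylsilyl member's reaction energy less the 3-pyridyl member's. The 3-pyridyl member's reaction energy shifts by +18.2 kcal/mol between electronic energy and free energy; the trimethylsilyl member's shifts by +17.9 kcal/mol; the difference between the two changes by 0.3 kcal/mol, from +3.3 kcal/mol to +3.0 kcal/mol. The count for this class covers 566 pairs built from 461 reactions: signs aside, the median is 17.2 kcal/mol for a reaction energy's shift and 0.6 kcal/mol for a difference's change, and 1.0 kcal/mol bounds the change in eight pairs out of ten; of 435 pairs with a lower member in electronic energy, that member is still the lower in free energy in 403, the other one in none, and the call is too close in 32; that count includes this pair. Given a further pair from this class, the difference in electronic energy is kept as the estimate in free energy, with 1.0 kcal/mol either way covering eight cases out of ten; the lower member stays the lower in 403 of 435 pairs that can be ranked; single reaction energies are shifted at least twice as much, 17.2 kcal/mol against 0.6 kcal/mol in the median; the 1.0 kcal/mol reflects how the differences scatter, not how accurate the harmonic treatment is. The rule, applied to this pair, misses by 0.3 kcal/mol, within the 1.0 kcal/mol allowed; and the 3-pyridyl member keeps the lower reaction energy from electronic energy to free energy.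

How often such an estimate holds was counted on some computed cases of the class; for further cases it may hold less often.

Oxidised sulfur needs a larger basis than def2-SVP. With the geometries unchanged, a better level, ωB97M-V/def2-TZVP, gives electronic reaction energies of -52.5 kcal/mol for the 3-pyridyl member and -48.3 kcal/mol for the trimethylsilyl member.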